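How far can the median of a class stand in for one of its members? A ring opening gives a case to try it on, and the drawings come before the numbers.

The reactant is `C=[C:7]1[CH-:1][C@@H:8](N)[N@@+:4]1(C)O`. It holds a ring of four atoms: N4, C7, C1 and C8. N4 carries the positive charge together with a methyl group and a hydroxyl group. C1 carries the negative charge. C8 bears an amino group, and C7 bears a methylene group outside the ring. The product is `C=[C:7](/[CH:1]=[CH:8]\N)[N:4](C)O`, an open chain. Reading one drawing against the other, N4-C8 breaks, and with it the ring is gone. C1-C8 rises to a double bond. The two formal charges of the reactant have disappeared in the product, and N4 stays attached to C7 with its methyl and hydroxyl groups. That is one bond broken within one molecule.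

What ties this case to its relatives, and how many of them were counted?

The class is defined by the bonds that break and change their bond order (N4-C8 breaks, and C1-C8 and C7-C1 change their bond order), by one reactant molecule and by the RGD1 data set, computed anew at B3LYP-D3(BJ)/def2-SVP; nothing else is shared by rule. The numbers of the class are counted over 33 of the reactions of this class from the RGD1 data set that we have computed anew, drawn by lot, each with a path of our own that joins its two ends.

Before an energy is named, the convention: unless something else is named, an energy here is an electronic energy at ωB97M-V/def2-TZVP on geometries from B3LYP-D3(BJ)/def2-SVP in the gas phase, and a barrier is counted from the minimum at the reactant end of the path. Across that sample the calculations yield a median barrier of the class of 10.2 kcal/mol in electronic energy above the minimum at the reactant end of the path. Beside it in the spread stands a 90th-percentile barrier of the class of 16.2 kcal/mol. The energy change from one end of the path to the other is described by a median reaction energy of the class of -50.7 kcal/mol in electronic energy.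

What does the card say for our ring opening when this reaction itself is kept out of the count? Here the class card's estimate of 10.2 kcal/mol for the barrier in electronic energy above the minimum at the reactant end of the path at ωB97M-V/def2-TZVP//B3LYP-D3(BJ)/def2-SVP in the gas phase, made without this reaction, came out 3.2 kcal/mol too high. How good is such a stand-in across the sample? Tested on its own members, the card shows a mean absolute error of 2.7 kcal/mol for the card's own estimate of the barrier in electronic energy (the median of the other members), each member left out in turn. As a count, for 61% of the members the left-out estimate lies within two kcal/mol of the calculated barrier.

Now the case's own energies. For the opening of this ring the calculation finds a 7.0 kcal/mol barrier in electronic energy above the minimum at the reactant end of the path at ωB97M-V/def2-TZVP//B3LYP-D3(BJ)/def2-SVP in the gas phase. The step ends with a reaction energy of -46.8 kcal/mol in electronic energy between the minima at the two ends of the path at ωB97M-V/def2-TZVP//B3LYP-D3(BJ)/def2-SVP in the gas phase. As for where the saddle point lies on the path, the transition state is central.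

The breaking bond is the remaining question: how long is it at the top of the climb? The sample has a median N4-C8 length of 1.83 Å at the transition states of the class and a 10th-percentile N4-C8 length of 1.73 Å. Carried over to this ring, the class card's estimate of 1.83 Å for N4-C8 at the transition state, made without this reaction, came out 0.21 Å too short. The optimised saddle point of this reaction has N4-C8 at 2.04 Å at the transition state.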